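`COC(=O)O[CH:4]=[CH2:7].N#Cc1cccc([C:2](=[O:5])[O:8][OH:6])c1>>COC(=O)O[C@H:4]1[CH2:7][O:6]1.N#Cc1cccc([C:2]([OH:5])=[O:8])c1`

`CC(=O)O[CH:4]=[CH2:7].N#Cc1cccc([C:2](=[O:5])[O:8][OH:6])c1>>CC(=O)O[C@H:4]1[CH2:7][O:6]1.N#Cc1cccc([C:2]([OH:5])=[O:8])c1`

The two reactions drawn here belong to one class: read from left to right, each is an epoxidation of an alkene by a peracid (the Prilezhaev reaction).

Start with what's shared: the methoxycarbonyloxy member and the acetoxy member use the same oxidant, meta-cyanoperbenzoic acid. That's a benzene ring with a cyano group and, meta to it, a peracid group: C2 carries O5 as carbonyl oxygen and O8 as the link to O6, and H6 sits on O6. Both alkenes also have the same vinyl unit, with C7 as the methylene end and C4 as the carbon bearing one hydrogen and the oxygen of the varied group.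

Bond changes, same for both. O6-O8 breaks; C7-O6 and C4-O6 form. C7-C4 drops to a single bond. O6-H6 breaks and H6-O5 forms. Inside the acid part, C2-O5 drops to a single bond and O8-C2 rises to a double bond.

The one changed group sits directly on C4, an atom that gains a bond. The methoxycarbonyloxy member starts from methyl vinyl carbonate, the acetoxy member from vinyl acetate. Each group is joined to C4 through an oxygen and holds a carbonyl carbon, which carries a methoxy group in the first case and a methyl group in the second.

Products: each member gives an epoxide, a three-membered ring of two carbons and one oxygen, with its group still on a ring carbon. The second product of both is meta-cyanobenzoic acid.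

Either member's barrier starts from the separated molecules; all barriers here are electronic energies in the gas phase; each structure is the one optimised at B3LYP-D3(BJ)/def2-SVP, whatever the level of its energy; two barriers that lie 1.0 kcal/mol or less apart count as too close to call.

The methoxycarbonyloxy member comes to a barrier of 27.6 kcal/mol at M06-2X/def2-TZVP, the acetoxy member to one of 25.4 kcal/mol; between the two lies a gap of 2.2 kcal/mol, the acetoxy member being the lower.

At ωB97M-V/def2-TZVP one finds a barrier of 23.1 kcal/mol for the methoxycarbonyloxy member and of 21.1 kcal/mol for the acetoxy member; the gap is 2.0 kcal/mol, and the lower barrier is the acetoxy member's.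

Set against M06-2X/def2-TZVP, ωB97M-V/def2-TZVP moves the methoxycarbonyloxy member's barrier by -4.5 kcal/mol and the acetoxy member's by -4.3 kcal/mol; the gap between the two, counted as the acetoxy member's barrier less the methoxycarbonyloxy member's, changes from -2.2 kcal/mol to -2.0 kcal/mol, by 0.2 kcal/mol.

Among 570 counted pairs that 412 reactions of the class form, a gap moves by 0.2 kcal/mol in the median where a barrier moves by 4.1 kcal/mol (sizes alone), and by 0.5 kcal/mol or less in eight pairs of ten; counted over the 443 pairs whose gap is called at M06-2X/def2-TZVP: the same order at ωB97M-V/def2-TZVP in 422, the other order in none, too close to call in 21; this pair is among those counted.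

With a further pair of the class in view, the gap at M06-2X/def2-TZVP stands for the gap at ωB97M-V/def2-TZVP, give or take 0.5 kcal/mol in eight cases of ten; a single barrier is another matter: its median move, 4.1 kcal/mol, is at least twice the gap's, 0.2 kcal/mol; the 0.5 kcal/mol comes from the spread of the gaps' moves and holds nothing of the error of either level.

The gap of this pair moves by 0.2 kcal/mol, which lies within the 0.5 kcal/mol of eight in ten; and the order stands: the lower barrier is the acetoxy member's at M06-2X/def2-TZVP and at ωB97M-V/def2-TZVP.

How often such an estimate holds was counted on some computed cases of the class; for further cases it may hold less often.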